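`O=[S:8]1(=O)[CH2:6][CH:7]=[C:4](c2c(F)c(F)c(F)c(F)c2F)[CH2:2]1`

A: Two bonds have to break, C6-S8 and C2-S8, and no new pair of atoms is joined. The other changes lie in the carbon chain: C6-C7 rises to a double bond, C4-C2 rises to a double bond, and C7-C4 drops to a single bond.

B: What are we starting from, and what comes out?

A: The reactant `O=[S:8]1(=O)[CH2:6][CH:7]=[C:4](c2c(F)c(F)c(F)c(F)c2F)[CH2:2]1` is a five-membered ring of one sulfur and four carbons, with two oxygens on the sulfur. C4 carries the pentafluorophenyl group. Out come sulfur dioxide, `O=S=O`, and the diene `[CH2:6]=[CH:7][C:4](=[CH2:2])c1c(F)c(F)c(F)c(F)c1F`, with the aryl group on its inner carbon C4.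

B: How high is the saddle point of this step? And when somebody quotes "the barrier", is that one number for this saddle point, or does it depend on how the energy is taken?

A: Let us fix the terms of the count: energies are given in electronic energy at ωB97M-V/def2-TZVP//B3LYP-D3(BJ)/def2-SVP in the gas phase, unless something else is named, and a barrier is counted from the reactant at its lowest located minimum. In the calculation, the extrusion of sulfur dioxide faces a barrier of 34.5 kcal/mol in electronic energy above the reactant at its lowest located minimum at ωB97M-V/def2-TZVP//B3LYP-D3(BJ)/def2-SVP in the gas phase.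

B: Keep the same geometries and change the level. What comes out for the same saddle point?

A: Four values stand side by side. The barrier in electronic energy above the reactant at its lowest located minimum in the gas phase, always with the saddle point and the minima on both sides as optimised at B3LYP-D3(BJ)/def2-SVP, comes to 20.4 kcal/mol at B3LYP-D3(BJ)/def2-SVP, 23.7 kcal/mol at B3LYP/6-31G(d), 33.5 kcal/mol at PBE0-D3(BJ)/def2-TZVP and 34.5 kcal/mol at ωB97M-V/def2-TZVP.

B: Now take the level of the geometries as the reference. What shift comes with a move away from it?

A: In electronic energy in the gas phase, the change from B3LYP-D3(BJ)/def2-SVP to B3LYP/6-31G(d)//B3LYP-D3(BJ)/def2-SVP raises the barrier, counted from the reactant at its lowest located minimum, by 3.4 kcal/mol.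

B: And with a second move?

A: For that one, in electronic energy in the gas phase, the change from B3LYP-D3(BJ)/def2-SVP to PBE0-D3(BJ)/def2-TZVP//B3LYP-D3(BJ)/def2-SVP raises the barrier, counted from the reactant at its lowest located minimum, by 13.1 kcal/mol.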